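When somebody quotes "the barrier" for this step, which number do they mean?

Start with the drawing, because every number belongs to it: `[CH:4]#[N+:5][O-:8].CC(C)N(C)[C:1]#[N:3]>>CC(C)N(C)[c:1]1[o:8][n:5][cH:4][n:3]1`. In the smaller molecule, C4 carries one hydrogen and is triple-bonded to N5. N5 bears the positive charge and is joined to O8, which bears the negative charge. In the other molecule, C1 is triple-bonded to N3, and C1 also carries an amine nitrogen with a methyl group and an isopropyl group on it. On the right of the arrow, C4 is bonded to N3 and O8 is bonded to C1, so two new bonds, C4-N3 and O8-C1, link the molecules. The atoms C1, O8, N5, C4 and N3 now make a ring of five, and the amine nitrogen stays on C1.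

The step drawn here, read from left to right, is a 1,3-dipolar cycloaddition of a nitrile oxide to a nitrile.

Now your question splits into smaller ones. How high is the pass between the two sides? From which starting point is it counted? And how does the figure read at other levels of theory on the same geometries? All the barriers below belong to one saddle point, so what varies is the way it is counted.

We need a convention before any energy: barriers are counted from the separated molecules; unless something else is named they are given in electronic energy, in the gas phase, at ωB97M-V/def2-TZVP//B3LYP-D3(BJ)/def2-SVP. With that convention, this step has a 14.8 kcal/mol barrier in electronic energy above the separated molecules at ωB97M-V/def2-TZVP//B3LYP-D3(BJ)/def2-SVP in the gas phase.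

The separated molecules are one starting point. The two partners can also sit together as a complex at the reactant end of the path, and that minimum is a starting point of its own. Take the complex as the zero, and the same saddle point has a 20.1 kcal/mol barrier in electronic energy above the complex of the two partners at ωB97M-V/def2-TZVP//B3LYP-D3(BJ)/def2-SVP in the gas phase. For the distance between the two zeros, counted from the complex of the two partners the barrier in electronic energy at B3LYP-D3(BJ)/def2-SVP in the gas phase is 7.3 kcal/mol higher than counted from the separated molecules. One caution: in a basis of this size each partner borrows the other's basis functions once the two are close, which lowers the complex and the transition state by a few kcal/mol against the separated molecules (basis-set superposition).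

Next, keep the geometries fixed and vary the level alone. On the geometries optimised at B3LYP-D3(BJ)/def2-SVP, the saddle point's and those of the minima on both sides, the barrier in electronic energy above the separated molecules in the gas phase comes to 10.4 kcal/mol at B3LYP-D3(BJ)/def2-SVP, 13.6 kcal/mol at B3LYP/6-31G(d), 10.6 kcal/mol at PBE0-D3(BJ)/def2-SVP and 14.8 kcal/mol at ωB97M-V/def2-TZVP. Take the shifts one at a time, each measured from the level of the geometries. Set against B3LYP-D3(BJ)/def2-SVP, B3LYP/6-31G(d)//B3LYP-D3(BJ)/def2-SVP raises the barrier, counted from the separated molecules, by 3.2 kcal/mol, both in electronic energy in the gas phase. In the next comparison, set against B3LYP-D3(BJ)/def2-SVP, PBE0-D3(BJ)/def2-SVP//B3LYP-D3(BJ)/def2-SVP moves the barrier, counted from the separated molecules, by 0.2 kcal/mol, which counts as about the same, both in electronic energy in the gas phase.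

That leaves the place where the step leads, the ring on the right of the drawing. The step ends with a reaction energy of -60.5 kcal/mol in electronic energy between the minima at the two ends of the path at ωB97M-V/def2-TZVP//B3LYP-D3(BJ)/def2-SVP in the gas phase. It also has a reaction energy of -55.7 kcal/mol in electronic energy between the minima at the two ends of the path at B3LYP-D3(BJ)/def2-SVP in the gas phase.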